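The forecaster's first thought, as we sketch the two molecules side by side, was that this should be a four-centre exchange. Let us put the structures up. Partner A is `[H]/N=[CH:5]\[NH2:8]`, which bears C5 and N8, and partner B is `C/[CH:6]=[CH:1]\N`, which bears C1 and C6. Reading the drawing: C1 carries the amino group of its molecule, C6 carries the methyl group, and the two are joined by a double bond. C5 is the central carbon of the other molecule, with an imine nitrogen on one side and the amino nitrogen N8 on the other. In the product `[H]/N=[CH:5]\[C@@H:1](N)[C@@H:6](C)[NH2:8]` the bond C1-C5 forms, the bond C6-N8 forms, and N8-C5 breaks, while the imine on C5 stays as drawn. The reacting atoms C1, C5, N8 and C6 close a ring of four atoms at the transition state.

Now the reasoning from the structures alone. The forecaster reasoned that adding a single bond across a double bond through such a ring should be electronically disfavoured. It reasoned that the substituents should make matters worse. The forecaster thought that C6 would be the nucleophilic carbon of its molecule, yet that C6 would have to accept a nitrogen that is a donor as well. The forecaster argued that the pairing would be mismatched, so it expected charge transfer to give the saddle point scant help. The barrier should then stand above that of a polar addition in separate steps. The forecaster judged that the exchange of bonds should release some energy, and it inferred that a transition state for such a case would lie midway along the coordinate. The four-membered ring was expected to be fairly symmetric, with both nitrogen-carbon contacts of N8 expected to be stretched to similar lengths.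

We turn to the optimised saddle point, and we begin with geometry. For the new contact from nitrogen to the methyl-bearing carbon, the structure has C6-N8 measuring 1.97 Å at the transition state, against C6-N8 measuring 1.46 Å at the product end of the path. The blind forecast of 2.05 Å for C6-N8 at the transition state came out 0.08 Å too long, which counts as a hit. The bond that has to let go is next: the calculation starts from N8-C5 measuring 1.37 Å at the reactant end of the path and arrives at N8-C5 measuring 1.54 Å at the transition state. On this length, the forecast of 1.95 Å for N8-C5 came out 0.41 Å too long. The carbon-carbon contact completes the ring, and here we find C1-C5 measuring 1.76 Å.

How far has each bond come? A word on terms: by bond order is meant the Wiberg bond order in the IAO basis, by charge the IAO charge, at B3LYP-D3(BJ)/def2-SVP. In that measure C1-C5 stands at 66% of its change in bond order at the transition state, C6-N8 stands at 46% of its change in bond order, and N8-C5 stands at 30% of its change in bond order. The average comes next on the board: the three forming and breaking bonds have made 47% of their change in bond order on average. As to where the saddle point lies on the path, the blind forecast that the transition state would be central holds: this is a central transition state.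

What moves along the reaction coordinate at that point? The saddle point has a single imaginary frequency of 612i cm-1, and in it C6-N8 makes up 64% of the stretching of the three forming and breaking bonds in the imaginary mode. As for electron flow between the two molecules, partner B has given up 0.17 e of charge at the transition state.

That leaves the height of the climb. For the energies, what follows is electronic energy at ωB97M-V/def2-TZVP on geometries from B3LYP-D3(BJ)/def2-SVP in the gas phase wherever nothing else is named, with each barrier counted from the separated molecules. The four-membered ring costs a barrier of 65.3 kcal/mol in electronic energy above the separated molecules at ωB97M-V/def2-TZVP//B3LYP-D3(BJ)/def2-SVP in the gas phase. The blind forecast of 48.0 kcal/mol for the barrier in electronic energy above the separated molecules at ωB97M-V/def2-TZVP//B3LYP-D3(BJ)/def2-SVP in the gas phase came out 17.3 kcal/mol too low.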